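Which bonds have to be made and broken in `C[C:4]1(C)[C:6](=O)[CH:3]=[C:9]1c1ccncc1>>C[C:4](C)=[C:9](c1ccncc1)[CH:3]=[C:6]=O`, and is C6-C4 the bond that goes?

As drawn, from left to right, this step is an electrocyclic ring opening of a cyclobutenone to a vinylketene.

Yes, C6-C4 breaks: this is the bond between the carbonyl carbon and the carbon that bears the two methyl groups. C6-C3 rises to a double bond, C9-C4 rises to a double bond, and C3-C9 drops to a single bond. Now take each side as drawn. The reactant is a four-membered carbon ring that holds a ketone and one double bond. In that ring, C6 carries the carbonyl oxygen and C3 carries one hydrogen. C9 carries a pyridine ring, attached through the ring carbon opposite the nitrogen. C4 is bonded to both C6 and C9. In the product the ring is open, and the labelled carbons run as a chain from C4 through C9 and C3 to C6. C4 stands at one end of that chain as an alkene carbon. C6 stands at the other end as a ketene carbon, with double bonds to C3 and to its oxygen. The pyridine ring sits on C9, the alkene partner of C4.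

The energies are electronic, in the gas phase; reaction energies are differences between the reactant and the product, each at its lowest located minimum; one set of geometries, optimised at B3LYP-D3(BJ)/def2-SVP, serves both levels. At M06-2X/def2-TZVP this step's reaction energy is -0.4 kcal/mol; at ωB97M-V/def2-TZVP it is 2.1 kcal/mol: the reaction energy shifts by +2.5 kcal/mol; the two levels give the reaction energy opposite signs. Among the 919 steps counted for this class, the median shift is +2.5 kcal/mol and eight of ten fall between +2.0 kcal/mol and +3.1 kcal/mol; this step, one of those counted, lies inside that span. For a further step in this class, add 2.5 kcal/mol to the value at M06-2X/def2-TZVP, and the result estimates that step's reaction energy at ωB97M-V/def2-TZVP, allowing 0.6 kcal/mol (how far that span reaches from its median); it is the shift's spread that the margin measures: how near either level comes to the true value is another matter. On this step -0.4 kcal/mol plus 2.5 kcal/mol gives 2.1 kcal/mol, which is the value computed at ωB97M-V/def2-TZVP to the tenth.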